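Take the drawing of `CC(C)(C)[C@H:4]1[CH2:1][CH2:6][C:3]1=O` and go through it with me. You have a ring of four carbon atoms, and one of them carries a carbonyl oxygen. In the labels that carbonyl carbon is C3. On one side of it sits C4, which bears the tert-butyl group and one hydrogen. On the other side sits C6, a plain methylene, and C1, the second methylene, links C6 to C4.

What happens to this ring? The step splits it across into two molecules, the alkene `[CH2:1]=[CH:4]C(C)(C)C` and ketene `[CH2:6]=[C:3]=O`. C6-C1 breaks, and C4-C3 breaks. C6-C3 rises to a double bond, and C1-C4 rises to a double bond. So C4 and C1 end up in the alkene with the tert-butyl group, while C3 and C6 end up in ketene with the oxygen still on C3.

What would you say from these structures alone? The forecaster reasoned from them without any numbers. The carbonyl carbon should cope with developing electron deficiency or radical character through its oxygen. The forecaster concluded that the remote bond C6-C1 would lengthen first. C4-C3 should persist longer, since the carbonyl group and the incipient ketene system would support the half-opened geometry. The forecaster judged the cleavage strongly endothermic, so the transition state should lie toward the products. The forecaster reasoned that opening the ring would repay only part of that cost, and it inferred a value for the barrier from there. The path should be one continuous climb and descent, with no plateau and no hidden intermediate.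

Now follow the reaction along its path. What follows is electronic energy at B3LYP-D3(BJ)/def2-SVP in the gas phase wherever nothing else is named, with each barrier counted from the minimum at the reactant end of the path. By bond order is meant the Wiberg bond order in the IAO basis, by charge the IAO charge.

Start by reading the two breaking ring bonds at a point near the reactant end. 2% into the stretch of the path in which the bonds change, the electronic energy at B3LYP-D3(BJ)/def2-SVP in the gas phase stands at 20.2 kcal/mol above the minimum at the reactant end of the path; C6-C1 is 1.80 Å long (bond order 0.90), C4-C3 is 1.53 Å long (0.94).

How high is the top of the path? The climb comes out as a barrier of 53.7 kcal/mol in electronic energy above the minimum at the reactant end of the path at B3LYP-D3(BJ)/def2-SVP in the gas phase. Beside it the calculation sets a barrier of 58.2 kcal/mol in electronic energy above the minimum at the reactant end of the path at ωB97M-V/def2-TZVP//B3LYP-D3(BJ)/def2-SVP in the gas phase. As for the height of the pass, the blind forecast of 54.0 kcal/mol for the barrier in electronic energy above the minimum at the reactant end of the path at B3LYP-D3(BJ)/def2-SVP in the gas phase lies 0.3 kcal/mol over the calculated value and counts as a hit.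

Where on the path does the top lie? The transition state comes at 53% of the stretch of the path in which the bonds change. The blind forecast that the transition state would be late does not hold: judged by how far the bond changes have come, the transition state is central.

Now step past the top and look at the same two ring bonds on the way down toward the products. 74% into the stretch of the path in which the bonds change, the electronic energy at B3LYP-D3(BJ)/def2-SVP in the gas phase stands at 46.7 kcal/mol above the minimum at the reactant end of the path; C6-C1 is 2.65 Å long (bond order 0.07), C4-C3 is 2.08 Å long (0.25).

Do the two breaking bonds go together, or one after the other? Look at where each of them reaches its midpoint. C6-C1 is half changed at 43% of the stretch of the path in which the bonds change, and C4-C3 is half changed at 60% of that stretch. At the transition state, C6-C1 is further along than C4-C3. The blind forecast that C6-C1 would change before C4-C3 along the path holds: along the path C4-C3 lags behind C6-C1.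

That leaves the shape of the whole path: the forecast that the path would run in one stage holds: along the path the bonds change in one stage.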